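Which bonds change in the step `c1cc(C[C:5](Cc2ccoc2)=[O+:2][O-:8])co1>>c1cc(C[C:5]2(Cc3ccoc3)[O:8][O:2]2)co1`, and what does the calculation give for its barrier? The step drawn here, read from left to right, is a closure of a carbonyl oxide to a dioxirane. One bond has to be made, C5-O8, and C5-O2 drops to a single bond; no drawn bond has to be broken outright. The reactant `[O-:8][O+:2]=[C:5](Cc1ccoc1)Cc1ccoc1` is a neutral molecule with two formal charges: O2 carries the plus charge and stands between C5 and the terminal oxygen O8, which carries the minus charge. C5 is a carbon with three neighbours and no hydrogen: O2 and two methylene carbons. Each methylene carbon is bonded to a furan ring, at a ring carbon separated from the ring oxygen by one further ring carbon. The two substituents on C5 are drawn identical, with the same point of attachment on each ring. The new bond joins the two ends of the three-atom chain, and both of these ends are neighbours of O2. The product `c1cc(C[C:5]2(Cc3ccoc3)[O:8][O:2]2)co1` has a new three-membered ring of C5, O2 and O8; C5 now bears both oxygens and both methylene carbons, and the formal charges are gone. Gas phase, electronic energies, barriers from the reactant at its lowest located minimum; the geometries come from B3LYP-D3(BJ)/def2-SVP. At B3LYP/def2-SVP this step's barrier is 23.8 kcal/mol, at B3LYP-D3(BJ)/def2-SVP 25.2 kcal/mol: a move by +1.4 kcal/mol. Its class, 32 steps computed alike, has a median of 0.0 kcal/mol for that change, with eight of ten from -0.9 kcal/mol to +0.3 kcal/mol: this step lies over the upper end of that span. In the median the class hardly moves, by 0.0 kcal/mol: what matters is the allowance; take the barrier at B3LYP/def2-SVP of a next step computed alike and add the median of its class; the barrier at B3LYP-D3(BJ)/def2-SVP should lie within 0.9 kcal/mol of that: of the steps counted, eight of ten or more bear that out. Taken as it is, this step's barrier at B3LYP/def2-SVP misses the one at B3LYP-D3(BJ)/def2-SVP by 1.4 kcal/mol; once the median is added the distance is 1.4 kcal/mol (the sum: 23.8 kcal/mol): outside the allowance. This step belongs to the 32 steps counted.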